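As drawn, the reactant `[H]/N=C\[C-:1]1[CH2:9][N+:4]1(C)C` holds a ring of three members: the carbanionic carbon C1, the methylene carbon C9 and the ammonium nitrogen N4. N4 carries two methyl groups and the positive formal charge. C1 carries the negative formal charge and, outside the ring, an imine carbon whose nitrogen bears a hydrogen. In the product `[H]/N=C\[C:1](=[CH2:9])[N:4](C)C` the ring is gone and both formal charges with it. N4-C9 breaks, C1-C9 rises to a double bond, and N4 stays on C1 as a neutral dimethylamino group next to the imine. At the saddle point the reacting atoms form a ring of three atoms.

The saddle point and the minima on both sides of it were optimised at B3LYP-D3(BJ)/def2-SVP in the gas phase; each further level is a single point on those structures. What remains open is a matter of numbers. How high is the barrier to this ring opening? By how much does that number move when the level changes while the structures stay as they are?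

On conventions, energies are given in electronic energy at B3LYP-D3(BJ)/def2-SVP in the gas phase, unless something else is named, and a barrier is counted from the minimum at the reactant end of the path.

The shifts come before the barriers. Within the level of the geometry the dispersion term can be taken apart: at B3LYP-D3(BJ)/def2-SVP, in electronic energy, the D3(BJ) dispersion term moves the barrier, counted from the minimum at the reactant end of the path, by 0.5 kcal/mol, which counts as about the same. Next comes the change of level itself, and here going from B3LYP-D3(BJ)/def2-SVP to ωB97M-V/def2-TZVP//B3LYP-D3(BJ)/def2-SVP, in electronic energy in the gas phase, raises the barrier, counted from the minimum at the reactant end of the path, by 4.2 kcal/mol.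

The barriers themselves can now be set side by side, for this one saddle point only: keeping the structures of the saddle point and of the minima on both sides as B3LYP-D3(BJ)/def2-SVP gave them, the barrier in electronic energy above the minimum at the reactant end of the path in the gas phase is 13.2 kcal/mol at B3LYP-D3(BJ)/def2-SVP, 12.7 kcal/mol at B3LYP/def2-SVP and 17.4 kcal/mol at ωB97M-V/def2-TZVP.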